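A: In `N/[N:1]=[CH:2]/[CH:3]=O` an amino group sits on N1, and N1 is double-bonded to C2. C2 carries one hydrogen of its own and is joined by a single bond to C3. C3 carries the carbonyl oxygen and H3, so C3 is an aldehyde carbon.

B: And what stands at the other end of the reaction?

A: It is `N[NH:1][CH:2]=[C:3]=O`. The amino group still sits on N1, and H3 now sits there beside it. C2 keeps its own hydrogen. C3 has lost H3 and holds the oxygen by a double bond, as in the reactant, with a second double bond to C2, so the carbon chain ends in a ketene.

B: Name the bonds that change, then.

A: N1-H3 forms and C3-H3 breaks. C3-C2 rises to a double bond. C2-N1 drops to a single bond. The oxygen and the amino group keep their bonds as drawn.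

B: H3 goes from C3 to N1, and both of these atoms are joined to C2.

A: At the transition state the reacting atoms form a ring of four atoms: N1, C2, C3 and H3. Two conventions for the path: what follows is electronic energy at B3LYP-D3(BJ)/def2-SVP in the gas phase wherever nothing else is named, with each barrier counted from the minimum at the reactant end of the path. The bond orders are of Wiberg's kind, in the IAO basis.

B: Take H3 between C3 and N1. What are the lengths and bond orders of C3-H3 and N1-H3 there?

A: At 52% of the stretch of the path in which the bonds change the electronic energy at B3LYP-D3(BJ)/def2-SVP in the gas phase is 70.7 kcal/mol above the minimum at the reactant end of the path, with N1-H3 at 1.43 Å (bond order 0.40), C3-H3 at 1.48 Å (0.40).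

B: Where does the transition state lie?

A: The transition state comes at 56% of the stretch of the path in which the bonds change, and judged by how far the bond changes have come, the transition state is central.

B: How high does it stand?

A: The calculation gives a 71.0 kcal/mol barrier in electronic energy above the minimum at the reactant end of the path at B3LYP-D3(BJ)/def2-SVP in the gas phase, and right beside it stands a 74.7 kcal/mol barrier in electronic energy above the minimum at the reactant end of the path at ωB97M-V/def2-TZVP//B3LYP-D3(BJ)/def2-SVP in the gas phase. The path runs in one stage.

B: Now H3 on the N1 side. Which lengths and bond orders do N1-H3 and C3-H3 reach there?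

A: At 98% of the stretch of the path in which the bonds change the electronic energy at B3LYP-D3(BJ)/def2-SVP in the gas phase is 51.0 kcal/mol above the minimum at the reactant end of the path, with N1-H3 at 1.06 Å (bond order 0.85), C3-H3 at 1.91 Å (0.04). The point at 98% of that stretch is not the path's end: its energy stands 26.0 kcal/mol above the minimum at the product end of the path. The step has a reaction energy in electronic energy between the minima at the two ends of the path at B3LYP-D3(BJ)/def2-SVP in the gas phase that comes to 25.0 kcal/mol.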